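`[CH2:4]=[N+:8]=[N-:3].C[C:5](CO)=[CH2:6]`

A ring of five atoms carries every bond change at the transition state: C4, C5, C6, N3, N8, in that order around. Worth keeping that loop in mind while reading the two partners, since each brings part of it.

Diazomethane, `[CH2:4]=[N+:8]=[N-:3]`, brings three of the atoms. C4 is its lone carbon, carrying two hydrogens and no other group. It is double-bonded to the central nitrogen N8, which is double-bonded in turn to the terminal nitrogen N3. As drawn, N8 has a formal plus charge and N3 a formal minus charge, and the molecule is neutral overall.

The other partner, `C[C:5](CO)=[CH2:6]`, brings the remaining two. Its carbon-carbon double bond joins C5 and C6. C6 is a bare methylene end, two hydrogens and nothing else. C5 is the substituted end and bears both groups of this molecule: a methyl group and a hydroxymethyl group. Neither group has an atom in the reacting ring, but both sit directly on one of its carbons.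

Now the step itself. C4-C5 forms and N3-C6 forms, so the substituted alkene carbon goes to the carbon end of the other molecule, and the methylene end goes to its terminal nitrogen. C4-N8 drops to a single bond, and C5-C6 drops to a single bond. N8-N3 is drawn as a double bond on both sides of the arrow. No atom leaves: everything in the two partners ends up in one molecule.

That product is `C[C@@:5]1(CO)[CH2:4][N:8]=[N:3][CH2:6]1`, a five-membered ring with two adjacent nitrogens joined by a double bond, and the formal charges are gone. Going around: C5, C4, N8, N3, C6, back to C5. C4 and C6 are now ring methylenes, each between C5 and a nitrogen. C5 has four carbon neighbours: C4, C6, the methyl carbon and the hydroxymethyl carbon. The methyl and hydroxymethyl groups stay on C5, and the hydroxyl group stays intact at the end of its side chain.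

For this reaction's class there is a card, counted over 55 reactions that we computed ourselves; as drawn, each is a 1,3-dipolar cycloaddition of a diazo compound to an alkene, and each has a path that joins its two ends; all of them are computed here along the path that bonds the substituted carbon of the alkene to the carbon end of the dipole, pair a diazo compound with a 1,1-disubstituted alkene, and vary in the group on the diazo carbon and in the second group on the carbon that bears a methyl group. The level is ωB97M-V/def2-TZVP//B3LYP-D3(BJ)/def2-SVP in the gas phase, the energies are electronic, and a barrier counts from the separated molecules. The card's barriers have a median of 18.8 kcal/mol; eight of ten lie between 13.5 kcal/mol and 24.3 kcal/mol. With each member left out in turn, the median of the others misses its barrier by 3.3 kcal/mol on the mean and comes within two kcal/mol for 47% of them. This reaction's own estimate, made without it, is 19.0 kcal/mol. Computed for this reaction itself, the barrier is 18.2 kcal/mol. This barrier lies inside the span in which eight of ten of the card's barriers lie. The estimate missed by 0.8 kcal/mol, too high; that is smaller than the card's mean error of 3.3 kcal/mol. At the saddle point, C4-C5: between 2.23 Å and 2.31 Å in eight of ten of the card's reactions, 2.27 Å by the card's estimate, 2.23 Å in the calculation; N3-C6: between 2.04 Å and 2.27 Å in eight of ten of the card's reactions, 2.12 Å by the card's estimate, 2.31 Å in the calculation. Judged by how far the bond changes have come, the transition state is early.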